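Take this step, class, and start with the groups: `FC(F)(F)O/[CH:4]=[CH:3]\[CH2:1][N:6]=[N+:5]=[N-:8]>>FC(F)(F)O[C@H:4]([N:8]=[N+:5]=[N-:6])[CH:3]=[CH2:1]`. On the left, a trifluoromethoxy group sits on C4, at one end of the carbon-carbon double bond, and the azide group hangs through N6 from C1, the methylene carbon next to C3. The step drawn here, read from left to right, is a [3,3]-sigmatropic shift of an allylic azide (Winstein rearrangement). What do you have on each side? You have one molecule on the left and one on the right, and they are isomers: the same atoms, joined differently. On the left, the double bond is drawn cis, with the oxygen on C4 and C1 on the same side of it. Which bond is new on the right? N8-C4 forms, and N8 is the outer nitrogen of the azide group on the left, the one with the formal negative charge. Which bond is gone? N6-C1 breaks, and on the right N6 is the outer nitrogen and has that formal negative charge. What happens in the carbon chain? C1-C3 rises to a double bond, and C3-C4 drops to a single bond. And what sits at C4 on the right? It bears the oxygen and N8 on one carbon, and it is drawn as a stereocentre. Throughout this class one molecule becomes another; both reaction energies are taken between the reactant and the product, each at its lowest located minimum, the reactant side's energy being taken off the product side's; energies, geometries and harmonic frequencies alike come from B3LYP-D3(BJ)/def2-SVP, gas phase. The correction of this step is -0.4 kcal/mol: its reaction energy is -0.4 kcal/mol in electronic energy and -0.8 kcal/mol with zero-point energy. The correction is a change in zero-point energy, the energy that every vibration keeps even at absolute zero: no molecule is gained or lost here, so the correction reflects stiffer or softer vibrations, not more or fewer of them. Across all classes, over 14,077 computed steps in which one molecule becomes another (none larger than 26 non-hydrogen atoms), the corrections have their median at 0.0 kcal/mol; -0.9 kcal/mol to +1.8 kcal/mol holds four in five; a step of an unknown class can go by its electronic reaction energy alone, give or take 1.8 kcal/mol. Within the class, over 108 counted steps, the correction has its median at -0.5 kcal/mol; -0.9 kcal/mol to -0.3 kcal/mol holds four of five; the step told here stands inside that range. To estimate the reaction energy with zero-point energy of a further step of this class, take 0.5 kcal/mol off its electronic reaction energy and allow 0.4 kcal/mol, that range's farthest reach from its median; the margins told here describe the correction's spread, not the reaction energy's accuracy. Here the rule by the count of molecules leaves -0.4 kcal/mol as it stands, and the calculation gives -0.8 kcal/mol: a gap of 0.4 kcal/mol, inside that rule's margin of 1.8 kcal/mol. Worked with the class's median, -0.4 kcal/mol less 0.5 kcal/mol comes to -0.9 kcal/mol, 0.1 kcal/mol from the computed -0.8 kcal/mol, inside the class's margin of 0.4 kcal/mol; of the two the class's rule lands nearer.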